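I start with the drawing: `CC[C:7]1=[CH:13][CH:10]=[C:4](C)[CH2:12][CH2:6]1.Cl[C:11]#[CH:5]>>CC[c:7]1[cH:13][cH:10][c:4](C)[cH:12][cH:6]1.Cl[CH:11]=[CH2:5]`. The ring has six atoms: C12, C6, C7, C13, C10 and C4. C7 bears the ethyl group and C4 bears the methyl group. C12 stands next to C4, and C6 stands next to C7. C12 is bonded to C6, so the two hydrogens that leave sit on neighbouring ring carbons. On the alkyne, C11 bears the chlorine and C5 bears a hydrogen.

Now I follow the hydrogens. H12 goes from C12 to C5. H6 goes from C6 to C11. So H12-C5 and H6-C11 form, while H12-C12 and C6-H6 break. C5-C11 is a triple bond on the left and a double bond on the right. The six-membered ring on the left holds two double bonds, C7-C13 and C10-C4. On the right it is a benzene ring that still carries both alkyl groups.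

As drawn, from left to right, this step is a transfer of two hydrogens from a cyclohexadiene to an alkyne, drawn as one step.

The saddle point and the minima on both sides come from B3LYP-D3(BJ)/def2-SVP in the gas phase. Every other level here is a single point on those geometries. How high is the barrier? How far apart do the levels put it? What separates the two sides in energy?

Unless something else is named, an energy here is an electronic energy at B3LYP-D3(BJ)/def2-SVP in the gas phase and a barrier is counted from the separated molecules.

I take the shifts one level at a time, each against the geometry's own level. Set against B3LYP-D3(BJ)/def2-SVP, B3LYP/6-31G(d)//B3LYP-D3(BJ)/def2-SVP raises the barrier, counted from the separated molecules, by 8.1 kcal/mol; both barriers are in electronic energy in the gas phase. Then, on the same structures, set against B3LYP-D3(BJ)/def2-SVP, B3LYP-D3(BJ)/def2-TZVP//B3LYP-D3(BJ)/def2-SVP raises the barrier, counted from the separated molecules, by 3.9 kcal/mol; both barriers are in electronic energy in the gas phase. And for the remaining level, set against B3LYP-D3(BJ)/def2-SVP, M06-2X/def2-TZVP//B3LYP-D3(BJ)/def2-SVP raises the barrier, counted from the separated molecules, by 11.7 kcal/mol; both barriers are in electronic energy in the gas phase.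

Now I want the barriers themselves, in the same order. Keeping the structures of the saddle point and of the minima on both sides as B3LYP-D3(BJ)/def2-SVP gave them, the barrier in electronic energy above the separated molecules in the gas phase is 21.0 kcal/mol at B3LYP-D3(BJ)/def2-SVP, 29.1 kcal/mol at B3LYP/6-31G(d), 24.9 kcal/mol at B3LYP-D3(BJ)/def2-TZVP and 32.7 kcal/mol at M06-2X/def2-TZVP.

That leaves the two ends of the step, benzene ring and chloroalkene on the right, diene and alkyne on the left. I begin at the geometry's own level, where the step has a reaction energy that comes to -58.4 kcal/mol in electronic energy between the separate, relaxed molecules of the two sides at B3LYP-D3(BJ)/def2-SVP in the gas phase. The next level gives a reaction energy that comes to -61.2 kcal/mol in electronic energy between the separate, relaxed molecules of the two sides at B3LYP/6-31G(d)//B3LYP-D3(BJ)/def2-SVP in the gas phase. After it comes a reaction energy that comes to -58.0 kcal/mol in electronic energy between the separate, relaxed molecules of the two sides at B3LYP-D3(BJ)/def2-TZVP//B3LYP-D3(BJ)/def2-SVP in the gas phase. My list closes with a reaction energy that comes to -53.5 kcal/mol in electronic energy between the separate, relaxed molecules of the two sides at M06-2X/def2-TZVP//B3LYP-D3(BJ)/def2-SVP in the gas phase.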